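`O=[N+]([O-])c1ccc([C:5]2=[CH:2][C@@H:6]3[C:3](C(F)(F)F)=[CH:4][C@H:8]2[C:11](=O)[O:9]3)cc1>>O=[C:11]=[O:9].O=[N+]([O-])c1ccc(-[c:5]2[cH:8][cH:4][c:3](C(F)(F)F)[cH:6][cH:2]2)cc1`

`COB(OC)[C:5]1=[CH:2][C@@H:6]2[C:3](C(F)(F)F)=[CH:4][C@H:8]1[C:11](=O)[O:9]2>>O=[C:11]=[O:9].COB(OC)[c:5]1[cH:8][cH:4][c:3](C(F)(F)F)[cH:6][cH:2]1`

The pair shown is made of two reactions of a single class: from left to right as drawn, a retro-Diels-Alder loss of carbon dioxide from the bicyclic adduct of a 2-pyrone and an alkyne each time.

The 4-nitrophenyl member and the dimethoxyboryl member start from the same frame: a six-membered carbon ring of C2, C3, C4, C5, C6 and C8, bridged across C6 and C8 by a two-atom link of C11 and O9, with a carbonyl oxygen on C11 and a trifluoromethyl group on C3. On the left-hand side of each reaction stands that one bridged molecule. On the right-hand side stand two molecules: carbon dioxide, made of C11, O9 and the carbonyl oxygen, and a benzene ring built from the same six ring carbons. Two bonds break, C8-C11 and C6-O9, and this takes the bridge out. O9-C11 rises to a double bond in the carbon dioxide. C8-C4, C8-C5, C3-C6 and C6-C2, drawn single on the left, gain double-bond character as bonds of the benzene ring; C4-C3 and C5-C2, drawn double on the left, become bonds of that ring as well. The one group that is changed stands on C5: a 4-nitrophenyl group in the 4-nitrophenyl member, and a dimethoxyboryl group, bonded through boron, in the dimethoxyboryl member. On the left-hand side, C5 is a doubly bonded ring carbon next to C8, the carbon that loses C11, and two bonds from C6 by way of C2. On the right-hand side, the group stands on that same carbon, now a benzene ring carbon, opposite C3 across the ring.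

Only the medium changes; the reaction energies stay electronic and at B3LYP-D3(BJ)/def2-SVP; the four numbers rest on the structures optimised in the gas phase; lower means more negative or less positive, and a lower member is named only where the two differ by more than 1.0 kcal/mol; for both members the reaction energy is taken between the separate, relaxed molecules of the two sides, right-hand side less left-hand side. The reaction energies in the gas phase are -47.2 kcal/mol (the 4-nitrophenyl member) and -44.9 kcal/mol (the dimethoxyboryl member): the 4-nitrophenyl member is lower in reaction energy by 2.3 kcal/mol. Taken in a conductor-like polarizable continuum model of toluene, the reaction energy is -45.6 kcal/mol in the 4-nitrophenyl member's case and -43.4 kcal/mol in the dimethoxyboryl member's; the 4-nitrophenyl member's reaction energy is the lower of the two, by 2.2 kcal/mol. Subtracting the 4-nitrophenyl member's reaction energy from the dimethoxyboryl member's gives the energy of a formal exchange: the dimethoxyboryl member's reaction forwards, the 4-nitrophenyl member's backwards. The shifts from the gas phase to the conductor-like model of toluene are +1.6 kcal/mol (the 4-nitrophenyl member) and +1.5 kcal/mol (the dimethoxyboryl member); the difference between the two changes by 0.1 kcal/mol, from +2.3 kcal/mol to +2.2 kcal/mol. From 245 reactions of this class 326 pairs were formed and counted: one reaction energy shifts by 1.6 kcal/mol and a pair's difference by 0.1 kcal/mol (median sizes); in eight pairs out of ten the difference changes by 0.3 kcal/mol at most; for the 247 pairs that can be ranked in the gas phase, the ranking in the conductor-like model of toluene is the same in 239, reversed in none and too close to call in 8; this pair is part of that count. Given a further pair from this class, carry the difference in the gas phase over unchanged; eight times out of ten the difference in the conductor-like model of toluene lies within 0.3 kcal/mol of that; of the 247 ranked pairs the ranking survives in 239; one reaction energy alone shifts by 1.6 kcal/mol in the median, at least double the 0.1 kcal/mol of a difference; the 0.3 kcal/mol reflects how the differences scatter, not how accurate the continuum model is. This pair's own difference changes by 0.1 kcal/mol between the two settings, within the rule's 0.3 kcal/mol; the 4-nitrophenyl member stays the lower member, in the gas phase and in the conductor-like model of toluene.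

How often such an estimate holds was counted on some computed cases of the class; for further cases it may hold less often.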